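What does one see first in `N=[C:4]=[N:7]/[CH:5]=[CH:2]\[NH:8][CH3:1]>>[H]/N=[C:4](/[N:7]=[CH:5]\[CH:2]=[N:8]/[H])[CH3:1]`? The forecaster thought of a methyl group on the move. It reasoned that C1 would shift from N8 to C4 across the chain of N8, C2, C5, N7 and C4.

The drawing settles which bonds must change. C1 stands on N8 in the reactant and on C4 in the product. C1-C4 forms and C1-N8 breaks. C2-N8 rises to a double bond, and so does C5-N7. C5-C2 drops to a single bond, and so does C4-N7. At the transition state the reacting atoms form a ring of six atoms.

What would such a shift cost? The forecaster reasoned that alkyl shifts should be far harder than hydrogen shifts. It argued that a carbon atom could use no spherical orbital to bridge two centres. It expected C1 to bend its three hydrogens out of the way on the journey. The forecaster judged C4 to be strongly electrophilic and ready to accept an alkyl group. It reasoned that N8 could push electron density toward C4 through the chain. It pictured the product as an extended conjugated system. The forecaster concluded that the product should be considerably more stable than the reactant and that this should lower the barrier. It expected the barrier to be under that of a hydrocarbon methyl shift and still demanding.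

And the geometry at the top? C1 should stand roughly equidistant from N8 and C4. The forecaster expected C1-N8 to be a little shorter than C1-C4 there. It judged that this near-symmetric geometry would make the transition state central.

Before any energy can be weighed, its terms must be clear: the level is ωB97M-V/def2-TZVP//B3LYP-D3(BJ)/def2-SVP in the gas phase and the energies are given in electronic energy, unless something else is named; a barrier is counted from the minimum at the reactant end of the path. What is the balance between the two ends? The step has a reaction energy in electronic energy between the minima at the two ends of the path at ωB97M-V/def2-TZVP//B3LYP-D3(BJ)/def2-SVP in the gas phase that comes to -0.5 kcal/mol. At this level and between these minima, the product lies closer in energy to the reactant than the forecaster expected. And the climb itself? The calculation gives a 73.1 kcal/mol barrier in electronic energy above the minimum at the reactant end of the path at ωB97M-V/def2-TZVP//B3LYP-D3(BJ)/def2-SVP in the gas phase. The blind forecast of 32.0 kcal/mol for the barrier in electronic energy above the minimum at the reactant end of the path at ωB97M-V/def2-TZVP//B3LYP-D3(BJ)/def2-SVP in the gas phase lies 41.1 kcal/mol under the calculated value.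

Next, the distances. How far has C1 moved from N8 at the top? The path starts with C1-N8 measuring 1.44 Å at the reactant end of the path and reaches C1-N8 measuring 2.19 Å at the transition state. The forecast of 2.05 Å for C1-N8 is 0.14 Å shorter than the calculated value and counts as a hit. How far does C1 stand from C4 at that point? The optimised saddle point has C1-C4 measuring 2.24 Å. The forecast of 2.15 Å for C1-C4 is 0.09 Å shorter than the calculated value and counts as a hit. The path ends with C1-C4 measuring 1.51 Å at the product end of the path.

Is this one saddle point on one path? The structure has a single imaginary frequency of 673i cm-1, and the path has a single stage. Which atoms carry that motion? Of the stretching of the two forming and breaking bonds in the imaginary mode, C1-C4 makes up 56%.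

What about the bonding itself, apart from the distances? The bond orders are of Wiberg's kind, in the IAO basis and the charges are IAO charges, at B3LYP-D3(BJ)/def2-SVP. For the two bonds at C1, the calculation has a C1-C4 bond order of 0.36 at the transition state and a C1-N8 bond order of 0.43. Has the chain taken part as well? Its bonds show a C2-N8 bond order of 1.49 and a C5-C2 bond order of 1.38. The remaining two show a C5-N7 bond order of 1.40 and a C4-N7 bond order of 1.54.

What do the atoms at the ends of the shift carry? C1 has a charge of -0.27 e on C1 at the reactant end of the path and a charge of -0.42 e on C1 at the transition state. N8 has a charge of -0.30 e on N8 at the reactant end of the path and a charge of -0.36 e on N8 at the transition state. C4 has a charge of 0.29 e on C4 at the reactant end of the path and a charge of 0.26 e on C4 at the transition state.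

One question remains: how far along is the step at the saddle point? C1-C4 stands at 35% of its change in bond order, and C1-N8 stands at 58% of its change in bond order. On average the two forming and breaking bonds stand at 47% of their change in bond order. At the transition state, C1-C4 is less advanced than C1-N8. The blind forecast that the transition state would be central holds: the saddle point is central.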